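`O=[C:3]=[CH2:5].COC[C:4]#[CH:6]>>COC[C:4]1=[CH:6][C:3](=O)[CH2:5]1`

`O=[C:3]=[CH2:5].C[Si](C)(C)[C:4]#[CH:6]>>C[Si](C)(C)[C:4]1=[CH:6][C:3](=O)[CH2:5]1`

The two reactions shown share their class: either one, taken from left to right as drawn, is a [2+2] cycloaddition of a ketene with an alkyne to a cyclobutenone.

Both reactions have the same ketene on the left-hand side, with C3 as its carbonyl carbon and C5 as its methylene end, and in both the other molecule on that side is a terminal alkyne whose triple bond joins C4 to C6, with C6 bearing hydrogen. The right-hand side of each reaction is one molecule, a cyclobutenone with a four-membered carbon ring. In both reactions, C5-C4 and C3-C6 are new bonds, present on the right-hand side alone. C5-C3 drops to a single bond, and C6-C4, a triple bond on the left-hand side, is a double bond on the right-hand side. The changed group sits on C4: the methoxymethyl member has a methoxymethyl group there, bonded through its methylene carbon, and the trimethylsilyl member a trimethylsilyl group, bonded through its silicon. On each side of both reactions that group stands directly on C4, an atom whose bonds change.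

A reaction energy is, for both members, the difference between the separate, relaxed molecules of the two sides, left-hand side subtracted from right-hand side; structures are not part of the comparison: reactants and products are the gas-phase ones in both media; the four reaction energies are electronic energies, computed at B3LYP-D3(BJ)/def2-SVP; reaction energies are ranked with their signs, the more negative being the lower, and not ranked at 1.0 kcal/mol or less apart. In the gas phase, -43.4 kcal/mol is computed as the reaction energy of the methoxymethyl member, -34.6 kcal/mol as that of the trimethylsilyl member; the difference comes to 8.8 kcal/mol, and the lower value belongs to the methoxymethyl member. In a conductor-like polarizable continuum model of acetonitrile the methoxymethyl member shows a reaction energy of -43.8 kcal/mol, the trimethylsilyl member one of -34.4 kcal/mol, so that the methoxymethyl member lies 9.4 kcal/mol lower. The trimethylsilyl member's reaction energy less the methoxymethyl member's equals the energy of an exchange on paper, in which the trimethylsilyl member's reaction runs forwards and the methoxymethyl member's backwards. Between the gas phase and the conductor-like model of acetonitrile the shifts in reaction energy are -0.4 kcal/mol for the methoxymethyl member, +0.2 kcal/mol for the trimethylsilyl member; with its sign, the difference is +8.8 kcal/mol before and +9.4 kcal/mol after the change, 0.6 kcal/mol apart. For 63 pairs from 55 reactions of the class, by size, reaction energies shift by 0.8 kcal/mol in the median and differences change by 0.6 kcal/mol; eight in ten differences change by no more than 1.8 kcal/mol; 57 pairs can be ranked in the gas phase, and in the conductor-like model of acetonitrile the ranking is unchanged in 54, reversed in none and lost, as too close, in 3; that count includes this pair. Looking ahead to the next pair of this class, no correction is applied: the difference in the gas phase is taken over in the conductor-like model of acetonitrile, and eight times out of ten that misses by 1.8 kcal/mol or less; of the 57 ranked pairs the ranking survives in 54; for a single reaction energy the median shift is 0.8 kcal/mol, above the difference's 0.6 kcal/mol yet under two times that; the 1.8 kcal/mol reflects how the differences scatter, not how accurate the continuum model is. In this pair the difference changes by 0.6 kcal/mol, within the rule's 1.8 kcal/mol; in the gas phase as in the conductor-like model of acetonitrile, the lower reaction energy belongs to the methoxymethyl member.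

How often such an estimate holds was counted on some computed cases of the class; for further cases it may hold less often.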